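What do people mean when they quote "the barrier" of this step, given that I keep seeing different numbers for the same transition state?

Two bonds have to be made in `CC(=O)O/[CH:8]=[CH:2]/[CH:6]=[CH2:9].O=C[C:3](F)=[CH2:7]>>CC(=O)O[C@@H:8]1[CH:2]=[CH:6][CH2:9][CH2:7][C@@:3]1(F)C=O`: C9-C7 forms and C8-C3 forms. No bond is drawn as breaking outright, but C6-C2 rises to a double bond, while C9-C6, C2-C8 and C7-C3 each drop to a single bond. C8, C2, C6, C9, C7 and C3 end up in a ring of six atoms. The step drawn here, read from left to right, is a Diels-Alder reaction. The transition state is exo, with the aldehyde's carbonyl group s-cis to the C7-C3 double bond.

There is one saddle point here, so two questions are open. What kind of energy is being quoted, and from which zero is it counted?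

Let us fix a convention: unless the sentence names something else, read every energy as electronic energy at ωB97M-V/def2-TZVP on geometries from B3LYP-D3(BJ)/def2-SVP in the gas phase and every barrier as measured from the separated molecules. On that footing, the calculation gives a barrier that comes to 18.7 kcal/mol in electronic energy above the separated molecules at ωB97M-V/def2-TZVP//B3LYP-D3(BJ)/def2-SVP in the gas phase.

Now go through the kinds of energy in turn. With the zero-point term included, the step has a barrier that comes to 20.3 kcal/mol in electronic energy with zero-point energy above the separated molecules at ωB97M-V/def2-TZVP//B3LYP-D3(BJ)/def2-SVP in the gas phase. Enthalpy is the next kind, and it yields a barrier that comes to 19.6 kcal/mol in enthalpy above the separated molecules at ωB97M-V/def2-TZVP//B3LYP-D3(BJ)/def2-SVP in the gas phase. Free energy comes next, as a barrier that comes to 33.2 kcal/mol in free energy (harmonic, 1 atm) above the separated molecules at ωB97M-V/def2-TZVP//B3LYP-D3(BJ)/def2-SVP in the gas phase. Change the treatment of the low modes and the step shows a barrier that comes to 34.1 kcal/mol in free energy (low modes after Grimme, 1 atm) above the separated molecules at ωB97M-V/def2-TZVP//B3LYP-D3(BJ)/def2-SVP in the gas phase.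

One choice remains. The standard state of a free energy for dissolved molecules is the agreed reference concentration at which each species is counted. Going back to harmonic modes, that choice brings a barrier that comes to 31.3 kcal/mol in free energy (harmonic, 1 M) above the separated molecules at ωB97M-V/def2-TZVP//B3LYP-D3(BJ)/def2-SVP in the gas phase. With the Grimme treatment in the same standard state, the step has a barrier that comes to 32.2 kcal/mol in free energy (low modes after Grimme, 1 M) above the separated molecules at ωB97M-V/def2-TZVP//B3LYP-D3(BJ)/def2-SVP in the gas phase.

Every figure up to here starts from the separated molecules. The two partners also form a complex, the minimum at the reactant end of the path, and that minimum is a zero of its own. Counted from there, the step has a barrier that comes to 22.7 kcal/mol in electronic energy above the complex of the two partners at ωB97M-V/def2-TZVP//B3LYP-D3(BJ)/def2-SVP in the gas phase. In free energy, the same zero carries a barrier that comes to 25.3 kcal/mol in free energy (harmonic, 1 M) above the complex of the two partners at ωB97M-V/def2-TZVP//B3LYP-D3(BJ)/def2-SVP in the gas phase.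

How far apart do the two zeros lie? Counted from the complex of the two partners the barrier in electronic energy at B3LYP-D3(BJ)/def2-SVP in the gas phase is 6.4 kcal/mol higher than counted from the separated molecules. Keep basis-set superposition in mind: with a double-zeta basis, partners that sit close use each other's basis functions, so the complex and the saddle point both come out a few kcal/mol too low relative to the separated molecules.

Where does the step lead?

The step has a reaction energy that comes to -35.2 kcal/mol in electronic energy between the minima at the two ends of the path at B3LYP-D3(BJ)/def2-SVP in the gas phase.

It shows a reaction energy that comes to -40.3 kcal/mol in electronic energy between the minima at the two ends of the path at ωB97M-V/def2-TZVP//B3LYP-D3(BJ)/def2-SVP in the gas phase.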